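In the step `c1ccc([N+:2](=[CH2:6])[O-:1])cc1.Fc1ccc([C:7]#[CH:5])cc1>>Fc1ccc([C:7]2=[CH:5][CH2:6][N:2](c3ccccc3)[O:1]2)cc1`, the bonds to be made are C6-C5 and O1-C7, and they close a ring of O1, N2, C6, C5 and C7. None of the bonds drawn on the starting side has to break outright. C6-N2 drops to a single bond, and C5-C7 drops to a double bond.

The step drawn here, read from left to right, is a 1,3-dipolar cycloaddition of a nitrone to an alkyne. Partner A is `[CH2:6]=[N+:2]([O-:1])c1ccccc1`, which bears O1, N2 and C6, and partner B is `[CH:5]#[C:7]c1ccc(F)cc1`, which bears C5 and C7. C6 is a methylene end, N2 carries the phenyl ring, C7 carries the fluorophenyl ring, and C5 bears a hydrogen.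

Three questions lie open in these structures. How far apart do the reacting ends stand at the saddle point? Has one new bond come further than the other? What does it cost to bend each partner into shape?

The optimised transition state has C6-C5 at 2.18 Å and O1-C7 at 2.29 Å at the transition state, with a single imaginary frequency of 380i cm-1. The closed ring has C6-C5 measuring 1.50 Å at the product end of the path and O1-C7 measuring 1.38 Å. The charges are IAO charges and the bond orders are of Wiberg's kind, in the IAO basis, at B3LYP-D3(BJ)/def2-SVP. Turning to the new bonds, the bond order of C6-C5 at the transition state, 0.34, is larger than that of O1-C7, 0.22. C6-C5 has covered 33% of the way to its product bond order at the transition state, and O1-C7 has covered 22% of the way to its product bond order. Along the path O1-C7 lags behind C6-C5. Of the stretching of the two forming bonds in the imaginary mode, C6-C5 makes up 74%. The bonds already present in the partners carry a bond order of 1.37 for C6-N2 at the transition state, a bond order of 2.48 for C5-C7 and a bond order of 1.24 for N2-O1.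

Where, then, does this point lie between the two ends? On average the two forming bonds stand at 27% of their change in bond order, and the saddle point is early. Along the path the bonds change in one stage, with a synchronicity of 0.79 at the transition state.

What happens to the charges at the joining atoms on the way there? The oxygen end of partner A goes from -0.51 e on O1 at the reactant end of the path to -0.46 e on O1 at the transition state. Its carbon end goes from -0.25 e on C6 at the reactant end of the path to -0.19 e on C6 at the transition state. In partner B, the hydrogen-bearing carbon goes from -0.23 e on C5 at the reactant end of the path to -0.25 e on C5 at the transition state. The aryl-bearing carbon goes from -0.02 e on C7 at the reactant end of the path to 0.01 e on C7 at the transition state.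

How high is the barrier? The setting, unless another is named: electronic energy, PBE0-D3(BJ)/def2-SVP//B3LYP-D3(BJ)/def2-SVP, the gas phase, with a barrier measured from the complex of the two partners. In the calculation, the climb to the saddle point comes out as a barrier of 9.6 kcal/mol in electronic energy above the complex of the two partners at PBE0-D3(BJ)/def2-SVP//B3LYP-D3(BJ)/def2-SVP in the gas phase.

Split by partner, the electronic distortion energy of partner A at B3LYP-D3(BJ)/def2-SVP in the gas phase, 8.5 kcal/mol, and that of partner B, 8.5 kcal/mol, are about the same. The 8.5 kcal/mol of electronic energy to distort partner A, the 8.5 kcal/mol of electronic energy to distort partner B and the electronic interaction energy of -13.2 kcal/mol between them add up to the barrier of 3.8 kcal/mol in electronic energy above the separated molecules at B3LYP-D3(BJ)/def2-SVP in the gas phase.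

Where does the step end? The calculation gives a reaction energy of -56.6 kcal/mol in electronic energy between the minima at the two ends of the path at PBE0-D3(BJ)/def2-SVP//B3LYP-D3(BJ)/def2-SVP in the gas phase. With the geometries unchanged, a better level, ωB97M-V/def2-TZVP, gives this step a barrier of 14.5 kcal/mol above the complex of the two partners and a reaction energy of -49.4 kcal/mol.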